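Take the bonds first, and read them off this reaction: `C[N:3]1[C:9](=[O:5])[C:4](=O)[C:8](Cl)=[C:7]1c1ccccc1>>C/[N:3]=[C:7](\c1ccccc1)[C:8](Cl)=[C:4]=O.[C-:9]#[O+:5]`. Two bonds break, N3-C9 and C9-C4, and no bond forms as drawn. What does that do to the molecule? The ring as drawn has five atoms: N3, C9, C4, C8 and C7. N3 carries a methyl group, C7 a phenyl group and C8 a chlorine, while C9 and C4 each carry a carbonyl oxygen. Cut N3-C9 and C9-C4, and C9 leaves with O5 as a molecule of two atoms, and the ring is open. Now look at what changes in the drawing. N3-C7 rises to a double bond. C8-C7 drops to a single bond. C4-C8 rises to a double bond. C9-O5 ends as the triple bond of the molecule that leaves.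

The step drawn here, read from left to right, is a loss of carbon monoxide from a pyrrole-2,3-dione to an imidoylketene.

The saddle point and the minima on both sides were optimised at B3LYP-D3(BJ)/def2-SVP in gas phase, and every other level here is a single point on those geometries. Two questions are open. How high is the barrier at each level? And how far does the number differ from one level to another?

Here is the convention: energies are given in electronic energy at B3LYP-D3(BJ)/def2-SVP in the gas phase and a barrier is counted from the reactant at its lowest located minimum, unless something else is named. You start from the level of the geometry, with a barrier that comes to 50.8 kcal/mol above the reactant at its lowest located minimum, in electronic energy at B3LYP-D3(BJ)/def2-SVP in the gas phase. Take the dispersion term away and you have a barrier that comes to 51.4 kcal/mol above the reactant at its lowest located minimum, in electronic energy at B3LYP/def2-SVP//B3LYP-D3(BJ)/def2-SVP in the gas phase. Put it back and change the basis set, and you find a barrier that comes to 45.8 kcal/mol above the reactant at its lowest located minimum, in electronic energy at B3LYP-D3(BJ)/def2-TZVP//B3LYP-D3(BJ)/def2-SVP in the gas phase. Now change the name of the level: the next one offers a barrier that comes to 59.1 kcal/mol above the reactant at its lowest located minimum, in electronic energy at PBE0-D3(BJ)/def2-SVP//B3LYP-D3(BJ)/def2-SVP in the gas phase. After that you meet a barrier that comes to 48.0 kcal/mol above the reactant at its lowest located minimum, in electronic energy at M06-2X/6-311+G(d,p)//B3LYP-D3(BJ)/def2-SVP in the gas phase. The series closes with a barrier that comes to 47.8 kcal/mol above the reactant at its lowest located minimum, in electronic energy at ωB97M-V/def2-TZVP//B3LYP-D3(BJ)/def2-SVP in the gas phase.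

What about the two ends of the path? The level of the geometry gives a 47.0 kcal/mol reaction energy between the separate, relaxed molecules of the two sides, in electronic energy at B3LYP-D3(BJ)/def2-SVP in the gas phase. Take the same series again, and you have a 42.9 kcal/mol reaction energy between the separate, relaxed molecules of the two sides, in electronic energy at B3LYP/def2-SVP//B3LYP-D3(BJ)/def2-SVP in the gas phase. Next stands a 38.5 kcal/mol reaction energy between the separate, relaxed molecules of the two sides, in electronic energy at B3LYP-D3(BJ)/def2-TZVP//B3LYP-D3(BJ)/def2-SVP in the gas phase. Then comes a 56.0 kcal/mol reaction energy between the separate, relaxed molecules of the two sides, in electronic energy at PBE0-D3(BJ)/def2-SVP//B3LYP-D3(BJ)/def2-SVP in the gas phase. The last two entries are a 37.4 kcal/mol reaction energy between the separate, relaxed molecules of the two sides, in electronic energy at M06-2X/6-311+G(d,p)//B3LYP-D3(BJ)/def2-SVP in the gas phase and a 36.6 kcal/mol reaction energy between the separate, relaxed molecules of the two sides, in electronic energy at ωB97M-V/def2-TZVP//B3LYP-D3(BJ)/def2-SVP in the gas phase.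

Now set each barrier beside the one at the level of the geometry, in the same order. What does the dispersion term do? At B3LYP-D3(BJ)/def2-SVP, in electronic energy, the D3(BJ) dispersion term moves the barrier, counted from the reactant at its lowest located minimum, by 0.6 kcal/mol: the two values count as about the same. What does the change of basis set do? From B3LYP-D3(BJ)/def2-SVP to B3LYP-D3(BJ)/def2-TZVP//B3LYP-D3(BJ)/def2-SVP the barrier, counted from the reactant at its lowest located minimum, falls by 5.0 kcal/mol; both barriers are in electronic energy in the gas phase. On to the next level: from B3LYP-D3(BJ)/def2-SVP to PBE0-D3(BJ)/def2-SVP//B3LYP-D3(BJ)/def2-SVP the barrier, counted from the reactant at its lowest located minimum, rises by 8.3 kcal/mol; both barriers are in electronic energy in the gas phase. Then the one after it: from B3LYP-D3(BJ)/def2-SVP to M06-2X/6-311+G(d,p)//B3LYP-D3(BJ)/def2-SVP the barrier, counted from the reactant at its lowest located minimum, falls by 2.8 kcal/mol; both barriers are in electronic energy in the gas phase. And for the end of the series, from B3LYP-D3(BJ)/def2-SVP to ωB97M-V/def2-TZVP//B3LYP-D3(BJ)/def2-SVP the barrier, counted from the reactant at its lowest located minimum, falls by 3.0 kcal/mol; both barriers are in electronic energy in the gas phase.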